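How far along its path does the saddle point of this step lie, and where does that stand among steps of its kind?

Begin at the reactant end of the path, before any bond has started to change, where each of the two partners still has its drawn bonds. The reaction as drawn is `C/[N+:4]([CH2-:6])=[CH:7]\C#N.CC(C)(C)[C:2]#[CH:8]>>CC(C)(C)[C:2]1=[CH:8][C@H:7](C#N)[N:4](C)[CH2:6]1`.

As drawn, from left to right, this step is a 1,3-dipolar cycloaddition of an azomethine ylide to an alkyne.

One partner is the azomethine ylide `C/[N+:4]([CH2-:6])=[CH:7]\C#N`. Its three reacting atoms form a chain: C6, N4, C7. C6 is a methylene end with two hydrogens and the formal negative charge. N4, in the middle, carries the formal positive charge and a methyl group, and it is drawn with a double bond to C7. C7 carries one hydrogen and a cyano group, so the cyano group stands directly on a reacting carbon.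

The other partner is the alkyne `CC(C)(C)[C:2]#[CH:8]`. Its two reacting atoms are the two ends of the triple bond. C2 is the internal end and bears a tert-butyl group, whose central carbon carries three methyl groups. C8 is the terminal end and bears one hydrogen.

Now pair the ends as the labels pair them. C7 meets C8, and the new bond C7-C8 forms. C6 meets C2, and the new bond C6-C2 forms. The carbon with the cyano group thus joins the alkyne end with the hydrogen, and the methylene end joins the alkyne end with the tert-butyl group. Two bonds form, and the drawing shows none that breaks. C8-C2, a triple bond in the alkyne, stands as a double bond in the product, and N4-C7, drawn as a double bond in the ylide, stands as a single bond.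

The product is `CC(C)(C)[C:2]1=[CH:8][C@H:7](C#N)[N:4](C)[CH2:6]1`. Count round its ring: C2, C8, C7, N4, C6 and back to C2. That makes five ring atoms, four of them carbon and one nitrogen. N4 carries its methyl group and no formal charge in the product, and C6 is a ring methylene between N4 and C2, also with no formal charge. C7 is a ring carbon with its hydrogen and its cyano group, and the product is drawn with a defined stereocentre there. C2 and C8 are the two carbons of the ring double bond, with the tert-butyl group on C2 and the hydrogen on C8.

Energies are electronic, at B3LYP-D3(BJ)/def2-SVP in the gas phase, counted from the complex of the two partners; how far a bond has come means the share made of its change in Wiberg bond order between the path's two ends. This step's barrier is 8.6 kcal/mol and its reaction energy -65.7 kcal/mol. The saddle point in numbers: C7-C8 2.44 Å (bond order 0.22) and C6-C2 2.43 Å (bond order 0.24).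

There the two forming bonds have come 23% of their way on the mean; in its class, 123 steps computed alike, the median is 21% and eight of ten lie between 15% and 23%: this step lies at the upper edge of that span, within a point of its end. Halved at the median of their reaction energies, -67.2 kcal/mol, these steps show a median of 19% at the saddle points of the more downhill half and of 22% in the other half: in this class the bonds have come less far at the saddle points of the more downhill steps; this step is of the less downhill half. Its class beside two others computed alike, in the order of their median reaction energies; each gives that median and the median of how far the bonds have come at the saddle points: this step's class, 123 steps: -67.2 kcal/mol, 21%; a Claisen-type [3,3]-sigmatropic rearrangement of an allyl vinyl or allyl aryl ether, sulfide or amine, 2,117 steps: -16.3 kcal/mol, 44%; a retro-hetero-Diels-Alder loss of carbon dioxide from a 3,6-dihydro-2-pyranone to a diene, 409 steps: -0.4 kcal/mol, 53%. A next step of this step's class has 6 points to allow for around the class's median: eight of ten or more of its steps keep within that; less far the more downhill that next step is.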